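The bonds to be made and broken stand in the reaction `CC(=O)[C:4](/[CH:7]=[N:2]/C)=[C:3](\C)[CH3:5]>>CC(=O)/[C:4](=[CH:7]/[NH:2]C)[C:3](C)=[CH2:5]`: H5-N2 forms and H5-C5 breaks. The step drawn here, read from left to right, is a [1,5] sigmatropic shift of hydrogen from a methyl group, cis to the imine carbon and facing the lone pair of nitrogen, to the nitrogen of a 1-azadiene, giving a dienamine. The reactant is an open-chain imine that carries a carbon-carbon double bond on its imine carbon: C7-N2 is the carbon-nitrogen double bond, C3-C4 is the carbon-carbon double bond, and C4-C7 is the single bond between them. C5 is the methyl carbon that holds H5 on the reactant side, and it is bonded to C3. On the same side, N2 carries a methyl group and no hydrogen. C5 and N2 are the two ends of the five-atom chain C5, C3, C4, C7, N2, and H5 is bonded to a different end on each side of the arrow. In the product, C5-C3 rises to a double bond, which makes C5 a methylene end. C4-C7 also rises to a double bond. C3-C4 drops to a single bond, and C7-N2 drops to a single bond. An acetyl group stands on C4, and a second methyl group stands on C3. The nitrogen N2 of the dienamine is an amine nitrogen that bears H5. Everything here is at B3LYP-D3(BJ)/def2-SVP in the gas phase, the geometries and harmonic frequencies too; each reaction energy is the difference between the reactant and the product, each at its lowest located minimum: what the product side has, less what the reactant side has; the class is one in which one molecule becomes another. This step has an electronic reaction energy of -4.0 kcal/mol; with zero-point energy it stands at -3.0 kcal/mol: a correction of +1.0 kcal/mol. Zero-point energy is what vibrations hold even at absolute zero; as many molecules leave as entered, and what changes is how stiff the vibrations are. For the 14,077 computed steps of whatever class in which one molecule becomes another, the largest with 26 non-hydrogen atoms, the correction has a median of 0.0 kcal/mol, and four in five lie between -0.9 kcal/mol and +1.8 kcal/mol; so a step of no known class is estimated by its electronic reaction energy unchanged, with 1.8 kcal/mol as the margin. Counting this class alone, 71 steps give a median correction of +0.9 kcal/mol, four in five between +0.8 kcal/mol and +1.2 kcal/mol; this step's own correction lies inside that range. Knowing the class sharpens the estimate: add 0.9 kcal/mol to the electronic reaction energy of a further step to reach the one with zero-point energy, margin 0.3 kcal/mol (how far that range reaches from its median); the margins told here describe the correction's spread, not the reaction energy's accuracy. On this step the coarser rule adds nothing: -4.0 kcal/mol against -3.0 kcal/mol computed, 1.0 kcal/mol apart, inside the coarser rule's margin of 1.8 kcal/mol. The class's rule yields -4.0 kcal/mol plus 0.9 kcal/mol, that is -3.1 kcal/mol, and leaves 0.1 kcal/mol to the computed -3.0 kcal/mol: inside the class's margin of 0.3 kcal/mol; of the two the class's rule lands nearer.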